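Bonds to make and break in `C[Si](C)(C)[CH:5]=[N+:2]=[N-:3].CS[CH:4]=[CH2:6]>>CS[C@@H:4]1[N:3]=[N:2][C@H:5]([Si](C)(C)C)[CH2:6]1`: C5-C6 forms, N3-C4 forms, C5-N2 drops to a single bond, and C6-C4 drops to a single bond. The step drawn here, read from left to right, is a 1,3-dipolar cycloaddition of a diazo compound to an alkene. Two molecules stand on the left. The diazo compound is trimethylsilyldiazomethane: C5 carries the trimethylsilyl group and one hydrogen, and the chain runs from C5 through N2 to N3, with a formal plus charge on N2 and a formal minus charge on N3. The alkene is methyl vinyl sulfide: C4 carries the methylthio group and one hydrogen, and C6 is its methylene end. One molecule stands on the right, a cyclic azo compound with a ring of five atoms and no formal charges. The pairing of the ends, as drawn: C5, the silicon-bearing carbon of the diazo compound, joins the methylene end C6, and the terminal nitrogen N3 joins C4, the carbon that bears sulfur. In the product, C4 and C5 are both drawn as stereocentres, and neither carries a drawn configuration on the left. Both reaction energies are taken between the separate, relaxed molecules of the two sides, the reactant side's energy being taken off the product side's; the geometries, the harmonic frequencies and the energies all come from one level, B3LYP-D3(BJ)/def2-SVP in the gas phase; in this class two molecules become one; free energies are for ideal gases at 298.15 K, each species at 1 atm. This step's reaction energy: -29.3 kcal/mol in electronic energy, -10.9 kcal/mol in free energy; the correction is +18.4 kcal/mol. By itself the entropy term is +14.9 kcal/mol: of two molecules' translation and rotation only one molecule's is left in the product; zero-point energy and thermal enthalpy make up the other +3.5 kcal/mol of the correction. Across all classes, over 22,021 computed steps in which two molecules become one (none larger than 28 non-hydrogen atoms), the corrections centre on a median of +18.1 kcal/mol, with four in five between +16.1 kcal/mol and +19.7 kcal/mol; a step of an unknown class can go by this: add 18.1 kcal/mol to its electronic reaction energy, give or take 2.0 kcal/mol. That count is mostly of cycloadditions, though, and a whole class of any kind can lie outside its margin, often at about 15 kcal/mol. The 719 steps counted for this class have their median correction at +18.4 kcal/mol, and four in five of the corrections lie between +17.2 kcal/mol and +19.5 kcal/mol; this step's own correction lies inside that range. The finer rule puts the reaction energy in free energy of a further step of the class at its electronic reaction energy plus 18.4 kcal/mol, margin 1.2 kcal/mol (how far that range reaches from its median); what the margin covers is the correction's spread, not the error of a reaction energy. On this step the coarser rule gives -11.2 kcal/mol against -10.9 kcal/mol computed: 0.3 kcal/mol apart, inside the coarser rule's margin of 2.0 kcal/mol. With the class's median, -29.3 kcal/mol plus 18.4 kcal/mol, the estimate for this step, -10.9 kcal/mol, meets the computed value to the tenth; of the two the class's rule lands nearer.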